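What stays the same in both reactions is the thioaldehyde partner `COCC=S`, the chain of four carbons in the diene, and the pair of bonds that have to form. With its reacting atoms labelled, the methoxy member runs `CO/[CH:5]=[CH:6]/[CH:4]=[CH2:8].COC[CH:2]=[S:9]>>COC[C@H:2]1[CH2:8][CH:4]=[CH:6][C@H:5](OC)[S:9]1`. The methylene end C8 of the diene bonds to C2, the carbon of the thiocarbonyl group, and S9 bonds to C5 at the opposite end of the diene, so C8-C2 and C5-S9 are new bonds and a six-membered ring closes. Within that ring C4-C6 rises to a double bond. C8-C4 drops to a single bond, C6-C5 drops to a single bond, and C2-S9 drops to a single bond.

One group differs. On C5 the methoxy member carries a methoxy group, and the methyl member, with `[CH2:8]=[CH:4]/[CH:6]=[CH:5]/C` as its diene, carries a methyl group. C5 is itself an atom that gains a bond, the one to S9. What does this one exchange do to the barrier? How does the bond at C5 respond at the transition state, and what of the bond between C8 and C2?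

Energies come first: here the level is ωB97M-V/def2-TZVP//B3LYP-D3(BJ)/def2-SVP in the gas phase, energies are told in electronic energy and a barrier is measured from the separated molecules, save where something else is named. The members are compared by their exo transition states, and the endo ones are left out. In the calculation, from the methyl member to the methoxy member the barrier in electronic energy above the separated molecules at ωB97M-V/def2-TZVP//B3LYP-D3(BJ)/def2-SVP in the gas phase goes down by 1.8 kcal/mol, from 8.6 kcal/mol to 6.8 kcal/mol.

The group stands on C5. The question turns to C5-S9 at each saddle point. In the optimised structures, C5-S9 at the transition state of the methyl member, 2.59 Å, is shorter than that bond at the transition state of the methoxy member, 2.75 Å. For the progress of a bond, by bond order is meant the Wiberg bond order in the IAO basis, at B3LYP-D3(BJ)/def2-SVP. The share of its change in bond order that C5-S9 has made at the transition state of the methyl member, 25%, is larger than that at the transition state of the methoxy member, 17%.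

The same two questions apply to C8-C2. C8-C2 at the transition state of the methyl member, 2.29 Å, is longer than that bond at the transition state of the methoxy member, 2.24 Å. The share of its change in bond order that C8-C2 has made at the transition state of the methyl member, 31%, and that at the transition state of the methoxy member, 31%, are about the same. Where do the saddle points lie on the path? The transition state is early in both members.

Where does each reaction end? Each closes the same sulfur ring, with its own group on C5. For the two sides of each reaction, the reaction energy in electronic energy between the separate, relaxed molecules of the two sides at ωB97M-V/def2-TZVP//B3LYP-D3(BJ)/def2-SVP in the gas phase for the methoxy member, -42.6 kcal/mol, is higher than that for the methyl member, -44.2 kcal/mol.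

Does the barrier go along with the C5-S9 distance at the transition state?

In this pair the lower barrier in electronic energy above the separated molecules at ωB97M-V/def2-TZVP//B3LYP-D3(BJ)/def2-SVP in the gas phase goes with the longer C5-S9 distance at the transition state.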